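Take the step `C[C:9]#[N+:6][O-:2].C/[CH:8]=[N:4]/C>>C[C:9]1=[N:6][O:2][C@@H:8](C)[N:4]1C`. Two bonds have to be made: C9-N4 and O2-C8. C9 is the carbon of the triple bond to N6 in `C[C:9]#[N+:6][O-:2]`, and O2 is the oxygen on N6. N4 and C8 are the two ends of the double bond in `C/[CH:8]=[N:4]/C`. In the drawn product C9-N6 is a double bond, and N4-C8 drops to a single bond. No atom leaves either molecule. The new ring holds five atoms: C9, N6, O2, C8 and N4. The step drawn here, read from left to right, is a 1,3-dipolar cycloaddition of a nitrile oxide to an imine. At the transition state the reacting atoms form a ring of five atoms.

Before anyone quotes a barrier for this saddle point, what has to be known? From which starting point is it counted? Does its value hold when the method changes on unchanged geometries? What does a surrounding medium do to it? And where does the path end?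

Any energy needs its terms fixed: unless something else is named, an energy here is an electronic energy at ωB97M-V/def2-TZVP on geometries from B3LYP-D3(BJ)/def2-SVP in the gas phase, and a barrier is counted from the separated molecules. The calculation arrives at an 11.4 kcal/mol barrier in electronic energy above the separated molecules at ωB97M-V/def2-TZVP//B3LYP-D3(BJ)/def2-SVP in the gas phase.

That figure starts from the separated molecules. Yet the two molecules also meet in a complex, a minimum at the reactant end of the path, and this minimum is a starting point of its own. Counted that way, the same saddle point has a 17.1 kcal/mol barrier in electronic energy above the complex of the two partners at ωB97M-V/def2-TZVP//B3LYP-D3(BJ)/def2-SVP in the gas phase. How far apart do the two zeros lie on the method that made the geometries? Counted from the complex of the two partners the barrier in electronic energy at B3LYP-D3(BJ)/def2-SVP in the gas phase is 7.8 kcal/mol higher than counted from the separated molecules. Keep basis-set superposition in mind: with a double-zeta basis, partners that sit close use each other's basis functions, so the complex and the saddle point both come out a few kcal/mol too low relative to the separated molecules.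

So much for the zero. Now hold the geometries fixed and ask what the choice of method alone does to the number. On the geometries optimised at B3LYP-D3(BJ)/def2-SVP, the saddle point's and those of the minima on both sides, the barrier in electronic energy above the separated molecules in the gas phase comes to 8.0 kcal/mol at B3LYP-D3(BJ)/def2-SVP, 7.1 kcal/mol at B3LYP-D3(BJ)/6-31G(d), 10.4 kcal/mol at B3LYP-D3(BJ)/def2-TZVP, 11.6 kcal/mol at M06-2X/6-311+G(d,p) and 11.4 kcal/mol at ωB97M-V/def2-TZVP. A sceptic wants each change on its own, held against the method that made the geometries. Taking them one at a time, in electronic energy in the gas phase, the change from B3LYP-D3(BJ)/def2-SVP to B3LYP-D3(BJ)/6-31G(d)//B3LYP-D3(BJ)/def2-SVP moves the barrier, counted from the separated molecules, by 0.9 kcal/mol, which counts as about the same. Next, in electronic energy in the gas phase, the change from B3LYP-D3(BJ)/def2-SVP to B3LYP-D3(BJ)/def2-TZVP//B3LYP-D3(BJ)/def2-SVP raises the barrier, counted from the separated molecules, by 2.4 kcal/mol. Then, in electronic energy in the gas phase, the change from B3LYP-D3(BJ)/def2-SVP to M06-2X/6-311+G(d,p)//B3LYP-D3(BJ)/def2-SVP raises the barrier, counted from the separated molecules, by 3.6 kcal/mol.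

One question about the surroundings remains open: what happens once a continuum replaces empty space? Going from the gas phase to a conductor-like polarizable continuum model of acetonitrile at B3LYP-D3(BJ)/def2-SVP, in electronic energy, raises the barrier, counted from the separated molecules, by 2.0 kcal/mol. With a second model, going from the gas phase to the SMD (solvation model based on density) continuum model of acetonitrile at B3LYP-D3(BJ)/def2-SVP, in electronic energy, raises the barrier, counted from the separated molecules, by 1.9 kcal/mol. For the other solvent, going from the gas phase to the SMD (solvation model based on density) continuum model of toluene at B3LYP-D3(BJ)/def2-SVP, in electronic energy, raises the barrier, counted from the separated molecules, by 1.5 kcal/mol.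

Where does the step lead, once the ring is closed? The step shows a -40.5 kcal/mol reaction energy in electronic energy between the minima at the two ends of the path at ωB97M-V/def2-TZVP//B3LYP-D3(BJ)/def2-SVP in the gas phase. It also shows a -32.9 kcal/mol reaction energy in electronic energy between the minima at the two ends of the path at B3LYP-D3(BJ)/def2-SVP in the gas phase.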